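One bond has to be made and one broken in `COC[C:4](COC)=[O+:8][BH3-:3]>>COC[CH:4](COC)[O:8][BH2:3]`: H3-C4 forms and B3-H3 breaks. The step drawn here, read from left to right, is a hydride shift from boron to carbon in the Lewis adduct of a borane and a carbonyl compound. Four atoms take part in the change: B3, H3, C4 and O8. One molecule stands on each side of the arrow, and both hold the same atoms.

On the left, the boron atom B3 carries three hydrogens, H3 among them, and its fourth bond goes to the carbonyl oxygen O8. B3 bears a formal negative charge and O8 a formal positive charge, and the two cancel, leaving the adduct neutral as a whole. O8 is joined to C4 by a double bond. C4 has three neighbours and no hydrogen: O8 and two methylene carbons. Each of these methylene carbons carries a methoxy group, so the two methoxymethyl arms on C4 are identical as drawn. None of the bonds in these arms is among those that change.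

In the same step, C4-O8 drops to a single bond. B3-O8 is drawn as a single bond on both sides of the arrow. New in the product, `[BH2:3][O:8][CH:4](COC)COC`, is the H3-C4 bond: C4 now bears the former H3, O8 and the two methoxymethyl arms. O8 links C4 to B3 and has lost its formal charge, and B3, also without formal charge, bears two hydrogens.

Gas phase, electronic energies, barriers from the reactant at its lowest located minimum; the geometries come from B3LYP-D3(BJ)/def2-SVP. 0.0 kcal/mol: by so much this step's barrier moves from M06-2X/def2-TZVP, 15.7 kcal/mol, to ωB97M-V/def2-TZVP, 15.7 kcal/mol. The class's own record, 120 steps computed alike: a median move of 0.0 kcal/mol, eight of ten from -0.3 kcal/mol to +0.4 kcal/mol: this step lies inside that span. A small median move, 0.0 kcal/mol: what counts on a next step of this class computed alike is the allowance, 0.4 kcal/mol around the barrier at M06-2X/def2-TZVP with the median added: it held in eight of ten or more of these steps. On this step itself 15.7 kcal/mol with the median added gives 15.7 kcal/mol, 0.0 kcal/mol from the 15.7 kcal/mol at ωB97M-V/def2-TZVP: within that allowance; with nothing added the two barriers lie 0.0 kcal/mol apart; this step is one of the 120 steps counted.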